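Here is the step, and you start with the groups on its reacting atoms: `O=[C:5]1[O:8][CH2:9][C@H:4]1c1ccncc1>>O=[C:5]=[O:8].c1cc([CH:4]=[CH2:9])ccn1`. As drawn, from left to right, this step is a loss of carbon dioxide from a beta-lactone ([2+2] cycloreversion to an alkene). What do you see at C4? It carries one hydrogen and a pyridine ring, joined through the ring carbon across from the ring nitrogen, and the drawing gives C4 a defined configuration. Next to it stands C9, a methylene carbon bound to O8. C5 is the carbonyl carbon: it has its exocyclic oxygen, and it is singly bound to O8 and to C4. How large is the ring of the reactant? You count four atoms, and the molecule is a lactone. And the product side? You have two separate molecules there: `O=[C:5]=[O:8]`, which is carbon dioxide, and `[CH2:9]=[CH:4]c1ccncc1`, which is vinylpyridine, with its vinyl group on that same ring carbon. Which bonds are gone? C4-C5 breaks and C9-O8 breaks. Which are new? No atom finds a new partner. C4-C9 rises to a double bond, with C4 and C9 as the two carbons of the vinyl group. O8-C5 rises to a double bond, with C5 as the central carbon of carbon dioxide, flanked by O8 and the former carbonyl oxygen.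

Both levels are run on one set of geometries, from B3LYP-D3(BJ)/def2-SVP; each reaction energy is taken between the separate, relaxed molecules of the two sides; all energies are electronic energies in the gas phase. The reaction energy of this step is -14.6 kcal/mol at B3LYP-D3(BJ)/def2-SVP, -19.6 kcal/mol at B3LYP-D3(BJ)/def2-TZVP; that is a shift of -5.0 kcal/mol. For this class (172 counted steps), shifts run from -6.7 kcal/mol to -5.1 kcal/mol in eight cases of ten, with a median of -6.0 kcal/mol; this step is among those counted and lies over that span. Given a further step of the class, the class's rule gives that step's reaction energy at B3LYP-D3(BJ)/def2-TZVP as the one at B3LYP-D3(BJ)/def2-SVP less 6.0 kcal/mol, with a margin of 0.9 kcal/mol (how far that span reaches from its median); it is the shift's spread that the margin measures: how near either level comes to the true value is another matter. On this step: -14.6 kcal/mol less 6.0 kcal/mol gives -20.6 kcal/mol; at B3LYP-D3(BJ)/def2-TZVP the calculation gives -19.6 kcal/mol, a gap of 1.0 kcal/mol, outside the margin.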